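The lactone `CO[C@:3]12[CH:7]=[CH:10][C@H:4]([CH:11]=[C:6]1C)[O:9][C:8]2=O` carries a methoxy group on C3 and a methyl group on C6, and C3 and C6 are bonded to each other. The reaction as drawn is `CO[C@@:3]12[CH:7]=[CH:10][C@@H:4]([O:9][C:8]1=O)[CH:11]=[C:6]2C>>CO[c:3]1[cH:7][cH:10][cH:4][cH:11][c:6]1C.O=[C:8]=[O:9]`. C3-C8 and C4-O9 break; carbon dioxide departs and `CO[c:3]1[cH:7][cH:10][cH:4][cH:11][c:6]1C` remains. The second member, `CO[C@@:3]12[CH:7]=[CH:10][C@@H:4]([CH:11]=[C:6]1C(F)(F)F)[O:9][C:8]2=O`, has a trifluoromethyl group on C6 in place of the methyl group. C6 keeps all its bonds as drawn. It stands next to C3, the atom where C3-C8 is lost. What has to be established is how a group in that position reaches the barrier at all.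

The forecaster reasoned that positive charge would spread from C4 through C11 to C6. It expected a mild electronic penalty from the trifluoromethyl group there. The forecaster pictured that group pressed against C3 in the reactant. It expected that pressure to ease as C3 flattened. The forecaster judged that this relief would outweigh the electronic penalty. The forecaster concluded that the trifluoromethyl member would have the lower barrier. It guessed a size for the gap too.

Energies enter here: energies are given in electronic energy at ωB97M-V/def2-TZVP//B3LYP-D3(BJ)/def2-SVP in the gas phase, unless something else is named, and a barrier is counted from the reactant at its lowest located minimum. On the order of the two barriers, the blind forecast that the trifluoromethyl member would have the lower barrier does not hold: the barrier in electronic energy above the reactant at its lowest located minimum at ωB97M-V/def2-TZVP//B3LYP-D3(BJ)/def2-SVP in the gas phase for the trifluoromethyl member, 17.9 kcal/mol, is higher than that for the methyl member, 16.6 kcal/mol. The blind forecast of 1.5 kcal/mol for the gap by which the trifluoromethyl member would lie below the other, both barriers taken in electronic energy above the reactant at its lowest located minimum at ωB97M-V/def2-TZVP//B3LYP-D3(BJ)/def2-SVP in the gas phase, came out 2.8 kcal/mol too large. In the calculation, the barrier in electronic energy above the reactant at its lowest located minimum at ωB97M-V/def2-TZVP//B3LYP-D3(BJ)/def2-SVP in the gas phase of the methyl member lies 1.3 kcal/mol below that of the trifluoromethyl member.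

What do the two transition states look like? The bond orders are of Wiberg's kind, in the IAO basis, at B3LYP-D3(BJ)/def2-SVP. C3, the neighbour of the changed group, holds C3-C8, the bond to ask about, and C4-O9 stands across the ring from it. How far has each come in each member? The two members are about the same in the mean share of their change in bond order that the two breaking bonds have made, the share of its change in bond order that C3-C8 has made and the share of its change in bond order that C4-O9 has made, all at the transition state. Within the methyl member, the two bonds can be compared directly: at the transition state of the methyl member, C3-C8 is less advanced than C4-O9. And where on the path do the two saddle points stand? The transition state is early in both members.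

How evenly do the two breaking bonds change? The synchronicity at the transition state of the trifluoromethyl member, 0.88, is larger than that at the transition state of the methyl member, 0.79. Where does the step end? The reaction energy in electronic energy between the separate, relaxed molecules of the two sides at ωB97M-V/def2-TZVP//B3LYP-D3(BJ)/def2-SVP in the gas phase for the trifluoromethyl member, -50.9 kcal/mol, is lower than that for the methyl member, -47.2 kcal/mol.

One check remains, since a gap of this kind may depend on the method: the same two barriers at the level of the geometries. The barrier in electronic energy above the reactant at its lowest located minimum at B3LYP-D3(BJ)/def2-SVP in the gas phase for the trifluoromethyl member, 12.8 kcal/mol, and that for the methyl member, 11.8 kcal/mol, are about the same.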